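`c1ccc([C:7]#[N+:1][S-:4])cc1.C1CC1[C:3]#[CH:8]>>c1ccc(-[c:7]2[n:1][s:4][cH:8][c:3]2C2CC2)cc1`

`Fc1ccccc1[C:7]#[N+:1][S-:4].C1CC1[C:3]#[CH:8]>>Fc1ccccc1-[c:7]1[n:1][s:4][cH:8][c:3]1C1CC1`

Read from left to right, both reactions drawn here are of one class: each is a 1,3-dipolar cycloaddition of a nitrile sulfide to an alkyne.

The phenyl member and the 2-fluorophenyl member share their alkyne, cyclopropylacetylene: a terminal carbon-carbon triple bond, C3-C8, with a cyclopropyl ring on C3 and a hydrogen on C8. They also share the reacting chain of the other partner, the nitrile sulfide, in which C7 is triply bonded to N1, and N1, with a formal positive charge, is singly bonded to S4, with a formal negative charge. In each member two bonds form, C7-C3 and S4-C8, so the two ends of the chain are joined to the two alkyne carbons. The alkyne carbon bearing the cyclopropyl ring binds C7, and the one bearing hydrogen binds S4. Neither reaction breaks a bond as drawn: C7-N1 and C3-C8, triple in the reactants, stand as ring bonds in the products.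

The one group that is changed is the group on C7, a phenyl ring in the phenyl member and a 2-fluorophenyl ring in the 2-fluorophenyl member. This group sits directly on C7, an atom at one end of a bond that forms. The fluorine stands on the ring carbon next to the ring carbon bonded to C7, so two ring carbons separate it from C7.

Each product is an isothiazole, a ring of five members in which one sulfur and one nitrogen are bonded to each other. The ring runs C7, N1, S4, C8, C3, with the group of the member on C7, the cyclopropyl ring on C3 and the hydrogen on C8.

No lower barrier is named where the two lie within 1.0 kcal/mol; one set of geometries, from the gas phase, serves both media; either member's barrier starts from the separated molecules; all barriers here are electronic energies from one level, B3LYP-D3(BJ)/def2-SVP.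

For the phenyl member the barrier in the gas phase is 8.8 kcal/mol, for the 2-fluorophenyl member it is 7.7 kcal/mol: the two lie 1.1 kcal/mol apart, and the 2-fluorophenyl member has the lower barrier.

In a conductor-like polarizable continuum model of acetonitrile, the phenyl member has a barrier of 11.4 kcal/mol and the 2-fluorophenyl member one of 10.0 kcal/mol; the 2-fluorophenyl member's is the lower by 1.4 kcal/mol.

Going from the gas phase to the conductor-like model of acetonitrile, the barrier of the phenyl member moves by +2.6 kcal/mol, that of the 2-fluorophenyl member by +2.3 kcal/mol; the gap between the two, counted as the 2-fluorophenyl member's barrier less the phenyl member's, changes from -1.1 kcal/mol to -1.4 kcal/mol, by 0.3 kcal/mol.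

Over 383 counted pairs, made of 291 reactions of this class, a single barrier moves by a median of 2.4 kcal/mol, the gap of a pair by a median of 0.2 kcal/mol, signs left aside; eight of ten gaps stay within 0.6 kcal/mol; taken over the 134 pairs whose gap is called in the gas phase: the same order in the conductor-like model of acetonitrile in 101, the other order in none, too close to call in 33; this pair is among those counted.

For a further pair of this class, the gap in the conductor-like model of acetonitrile is usually found within 0.6 kcal/mol of the gap in the gas phase; the barriers themselves move at least twice as far: 2.4 kcal/mol in the median against 0.2 kcal/mol; how true the continuum model is lies outside these numbers.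

Worked on this pair: a move of 0.3 kcal/mol, within the allowance of 0.6 kcal/mol; the 2-fluorophenyl member has the lower barrier in the gas phase and in the conductor-like model of acetonitrile alike: the order holds.

How often such an estimate holds was counted on some computed cases of the class; for further cases it may hold less often.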